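`[c:2]1(c(Oc2c3c(ccc2)cccc3)cc2nc(n(c2c1)C)OC(=O)N)[Cl:9].C[S-:1]`

Two bonds matter in this step, C2-S1 and C2-Cl9, and the reaction as drawn carries their labels: `[c:2]1(c(Oc2c3c(ccc2)cccc3)cc2nc(n(c2c1)C)OC(=O)N)[Cl:9].C[S-:1]>>c12c(n(C)c(OC(N)=O)n1)c[c:2](c(c2)Oc1cccc2ccccc12)[S:1]C.[Cl-:9]`. C2-S1 forms and C2-Cl9 breaks. Look at the substrate. It has a six-membered carbon ring fused to a five-membered ring with two nitrogens. C2 bears Cl9 and stands beside the ring carbon that carries the naphthyloxy group. The methanethiolate has its formal negative charge on S1, and in the products that charge stands on Cl9.

The drawing shows an attack by an anion at a halogen-bearing aromatic carbon.

Now, how high does the barrier lie? Is that one number, or several? Which kind of energy do you quote, and from where do you count? You can attach several barriers to one saddle point, so you must say each time which one you mean.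

We need terms for the count: values are gas-phase electronic energy, measured from the isolated molecules, unless noted. Behind geometries and energies stands the neural network potential OrbMol v2.

What do you get on those terms? The saddle point shows a barrier that comes to 3.2 kcal/mol in electronic energy above the separated molecules. The path started from a single starting conformer.

Next, go from the bare electronic energy to free energy. The treatment of low modes after Grimme gives each vibration an entropy between that of a harmonic oscillator and that of a free rotor, closer to the rotor the softer the vibration, while zero-point energy and enthalpy stay harmonic. In free energy (1 atm, 298 K, Grimme's treatment of low modes), the barrier counted from the separated molecules lies 11.0 kcal/mol above its value in electronic energy. The saddle point then shows a barrier that comes to 14.2 kcal/mol in free energy above the separated molecules.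

Now the zero of the count. You have two partners here, the substrate and the methanethiolate, and the count may take them as separated molecules or with both partners in one minimum. That second zero gives a barrier that comes to 23.9 kcal/mol in electronic energy above the partners' complex. The electronic barrier is 20.7 kcal/mol higher from the two partners' complex than from the separate molecules. And the free-energy counterpart? It is a barrier that comes to 24.0 kcal/mol in free energy above the partners' complex.

Where does the step go? It has a -18.4 kcal/mol reaction energy in electronic energy between the path's two minima, with the products together as one complex (a count from the complex of the reactants, not from the isolated molecules). The potential was built to copy ωB97M-V with def2-TZVPD. To match DFT on similar steps, the energy of the saddle point was lowered by three tenths of a kcal/mol.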